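Both reactions join a diene to the same aldehyde partner, `[CH2:6]=[CH:2]C=O`, and they differ in one group. The diene `[CH2:7]=[CH:8][C:5](=[CH2:9])S(C)(=O)=O` carries a methylsulfonyl group on C5; the diene `[CH2:7]=[CH:8][C:5](=[CH2:9])F` carries a fluorine on that atom. C5 gains no new neighbour in either reaction. It stands next to C9, one end of the diene, and C8 lies between it and C7, the other end. C9 joins C2, the carbon that bears the aldehyde group, and C7 joins C6. These two new bonds close a ring of six atoms. C8-C5 rises to a double bond, while C7-C8, C5-C9 and C6-C2 drop to single bonds. Both members are followed through an exo transition state, with the aldehyde's carbonyl group s-cis to the C6-C2 double bond.

What should the group on C5 do to the barrier? The forecaster reasoned that fluorine would pull electrons inductively and give a little back through its lone pairs. The diene should then stay a reasonable donor toward the aldehyde partner. The forecaster expected the methylsulfonyl group to drain density from its diene. That loss should weaken the main orbital interaction with a partner that already bears an acceptor. The forecaster also thought the sulfonyl group would get in the way where C9-C2 forms. The forecaster concluded that the fluoro member would have the lower barrier, and it guessed a definite size for the gap.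

Energies are given in electronic energy at ωB97M-V/def2-TZVP//B3LYP-D3(BJ)/def2-SVP in the gas phase, unless something else is named, and a barrier is counted from the separated molecules. The blind forecast that the fluoro member would have the lower barrier does not hold: the barrier in electronic energy above the separated molecules at ωB97M-V/def2-TZVP//B3LYP-D3(BJ)/def2-SVP in the gas phase for the fluoro member, 19.1 kcal/mol, is higher than that for the methylsulfonyl member, 14.3 kcal/mol. On the size of the gap, the blind forecast of 3.0 kcal/mol for the gap by which the fluoro member would lie below the other, both barriers taken in electronic energy above the separated molecules at ωB97M-V/def2-TZVP//B3LYP-D3(BJ)/def2-SVP in the gas phase, came out 7.8 kcal/mol too large. In the calculation, the barrier in electronic energy above the separated molecules at ωB97M-V/def2-TZVP//B3LYP-D3(BJ)/def2-SVP in the gas phase of the fluoro member lies 4.8 kcal/mol above that of the methylsulfonyl member.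

What do the two transition states look like beside the changed group? Start with C9-C2, which forms at the end next to C5. C9-C2 at the transition state of the fluoro member, 2.54 Å, is longer than that bond at the transition state of the methylsulfonyl member, 2.44 Å. By bond order is meant the Wiberg bond order in the IAO basis, at B3LYP-D3(BJ)/def2-SVP. By that measure, the share of its change in bond order that C9-C2 has made at the transition state of the methylsulfonyl member, 26%, and that at the transition state of the fluoro member, 25%, are about the same.

The other new bond, C7-C6, forms at the end of the diene beyond C8. C7-C6 at the transition state of the methylsulfonyl member, 2.16 Å, is longer than that bond at the transition state of the fluoro member, 2.05 Å, and the share of its change in bond order that C7-C6 has made at the transition state of the methylsulfonyl member, 38%, is smaller than that at the transition state of the fluoro member, 46%.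

How evenly do the two new bonds grow within each member? Each member has its own pair of distances. C9-C2 at the transition state of the methylsulfonyl member, 2.44 Å, is longer than C7-C6, 2.16 Å. C7-C6 at the transition state of the fluoro member, 2.05 Å, is shorter than C9-C2, 2.54 Å, and at the transition state of the fluoro member, C9-C2 is less advanced than C7-C6. The transition state is early in both members.

Where does the step end, once the ring is closed? The reaction energy in electronic energy between the separate, relaxed molecules of the two sides at ωB97M-V/def2-TZVP//B3LYP-D3(BJ)/def2-SVP in the gas phase for the methylsulfonyl member, -50.5 kcal/mol, is lower than that for the fluoro member, -45.7 kcal/mol.

And with the method that optimised the structures, what barriers come out? The barrier in electronic energy above the separated molecules at B3LYP-D3(BJ)/def2-SVP in the gas phase for the methylsulfonyl member, 7.7 kcal/mol, is lower than that for the fluoro member, 12.0 kcal/mol.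

Does the C7-C6 distance at the transition state go along with the barrier here?

In this pair the lower barrier in electronic energy above the separated molecules at ωB97M-V/def2-TZVP//B3LYP-D3(BJ)/def2-SVP in the gas phase goes with the longer C7-C6 distance at the transition state.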